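`C[N:1]=[C:4]=Nc1ccc(C#N)cc1.C[C:3](=[O:2])[OH:9]>>C[NH:1]/[C:4](=N/c1ccc(C#N)cc1)[O:2][C:3](C)=[O:9]`

`C[N:1]=[C:4]=Nc1ccc(Cl)cc1.C[C:3](=[O:2])[OH:9]>>C[NH:1]/[C:4](=N/c1ccc(Cl)cc1)[O:2][C:3](C)=[O:9]`

One class holds both reactions shown: taken from left to right as drawn, either one is an addition of a carboxylic acid to a carbodiimide over a ring of six, giving the O-acylisourea.

The single change between the two structures is one substituent on the aryl ring: the 4-cyanophenyl member bears a cyano group there, and the 4-chlorophenyl member bears a chlorine atom. On the left-hand side of each member stand two separate molecules, a carbodiimide and acetic acid. In the carbodiimide, the central carbon C4 is doubly bonded to two nitrogens: N1, which carries a methyl group, and an unlabelled nitrogen, which carries the aryl ring. In the acid, C3 is doubly bonded to O2 and singly bonded to O9, and H9 is bonded to O9. On the right-hand side of each member stands one molecule, the O-acylisourea. Two bonds are new in it, N1-H9 and C4-O2, and one is gone, O9-H9. In addition, N1-C4 drops to a single bond, O2-C3 drops to a single bond, and C3-O9 rises to a double bond. On both sides of each member, the changed group stands on the ring carbon para to the carbon bonded to the unlabelled nitrogen, and that nitrogen is bonded to C4. The group is therefore further off: it stands neither on an atom whose bonds change nor next to one.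

Which member has the lower, that is the more negative, reaction energy is said only for differences above 1.0 kcal/mol; the same structures, those optimised at B3LYP-D3(BJ)/def2-SVP, are used at both levels; both reaction energies are defined alike: the difference between the separate, relaxed molecules of the two sides, with the left-hand side subtracted; the reaction energies compared are electronic ones, for the gas phase.

At M06-2X/def2-TZVP the reaction energy of the 4-cyanophenyl member is -18.9 kcal/mol and that of the 4-chlorophenyl member -17.9 kcal/mol; neither is named as the lower, since 1.0 kcal/mol is too close to call.

For the reaction energy at ωB97M-V/def2-TZVP the calculation returns -20.3 kcal/mol for the 4-cyanophenyl member and -19.2 kcal/mol for the 4-chlorophenyl member; the two differ by 1.1 kcal/mol, with the 4-cyanophenyl member the lower.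

The difference, the 4-chlorophenyl member's reaction energy less the 4-cyanophenyl member's, is itself a reaction energy: that of a formal exchange, the 4-chlorophenyl member's reaction run forwards and the 4-cyanophenyl member's run backwards.

Between M06-2X/def2-TZVP and ωB97M-V/def2-TZVP the shifts in reaction energy are -1.4 kcal/mol for the 4-cyanophenyl member, -1.3 kcal/mol for the 4-chlorophenyl member; the difference between the two changes by 0.1 kcal/mol, from +1.0 kcal/mol to +1.1 kcal/mol.

For this class the count runs over 38 pairs, which draw on 38 reactions: this change of level shifts a reaction energy by 1.0 kcal/mol and the difference within a pair by 0.1 kcal/mol, median sizes; in eight pairs out of ten the difference changes by at most 0.2 kcal/mol; 10 pairs can be ranked at M06-2X/def2-TZVP, and at ωB97M-V/def2-TZVP the ranking is unchanged in 10, reversed in none and lost, as too close, in none; the pairs counted for the class include this pair.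

For a pair of the class that was not counted, no correction is applied: the difference at M06-2X/def2-TZVP is taken over at ωB97M-V/def2-TZVP, and eight times out of ten that misses by 0.2 kcal/mol or less; in 10 of the 10 ranked pairs the lower member stays the same; for a single reaction energy the median shift is 1.0 kcal/mol: at least twice a difference's 0.1 kcal/mol; the accuracy of either level is not what these counts test.

For this pair the rule is off by 0.1 kcal/mol, a miss within the 0.2 kcal/mol that covers eight pairs in ten; and a ranking is possible at ωB97M-V/def2-TZVP (the 4-cyanophenyl member lower) but not at M06-2X/def2-TZVP.

How often such an estimate holds was counted on some computed cases of the class; for further cases it may hold less often.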